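`O=[N+]([O-])c1cccc(-c2cc[c:1]([N+:3]#[C-:5])cc2)c1`

The bonds at stake are C1-C5, which has to be made, and C1-N3, which has to be broken, as the labelled reaction shows: `O=[N+]([O-])c1cccc(-c2cc[c:1]([N+:3]#[C-:5])cc2)c1>>O=[N+]([O-])c1cccc(-c2cc[c:1]([C:5]#[N:3])cc2)c1`. The step drawn here, read from left to right, is a rearrangement of an isocyanide to a nitrile. The reactant is a biphenyl, two six-membered carbon rings joined by a single carbon-carbon link. On one ring, C1 stands para to that link and carries the isocyano group through N3. The group ends in C5. N3 bears a formal positive charge and C5 a formal negative charge, and a triple bond joins these two atoms. C5 is terminal: it carries no hydrogen and has no bond to any atom besides N3. The other ring carries a nitro group meta to the link between the rings, with its nitrogen formally positive and one of its oxygens formally negative. The remaining ring positions carry hydrogen. The nitro group stands on a different ring from C1, and none of its bonds is among those that change. The reacting atoms are C1, N3 and C5, all three within the one substituent and its ring carbon. The triple bond between N3 and C5 is drawn on both sides of the reaction. The product `[N:3]#[C:5][c:1]1ccc(-c2cccc([N+](=O)[O-])c2)cc1` has the new C1-C5 bond: C1 now bears C5, C5 bears N3 as well as C1, and N3 is terminal. These two atoms carry no formal charge here, and a cyano group stands on C1, para to the link between the rings.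

Gas phase, electronic energies, barriers from the reactant at its lowest located minimum; the geometries come from B3LYP-D3(BJ)/def2-SVP. +0.3 kcal/mol: by so much this step's barrier moves from B3LYP/def2-SVP, 41.8 kcal/mol, to B3LYP-D3(BJ)/def2-SVP, 42.1 kcal/mol. That move has a median of +0.2 kcal/mol in its class (192 steps computed alike) and runs from -0.1 kcal/mol to +0.4 kcal/mol in eight of ten: this step lies inside that span. A small median move, +0.2 kcal/mol: on a next step of this class computed alike allow for 0.3 kcal/mol around the barrier at B3LYP/def2-SVP with the median added: so near the sum came to the barrier at B3LYP-D3(BJ)/def2-SVP in eight of ten or more of these steps. For this step the sum is 42.0 kcal/mol and the barrier at B3LYP-D3(BJ)/def2-SVP 42.1 kcal/mol: 0.1 kcal/mol apart, within the allowance.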